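`O=C[C:3]1=[CH:5][C@@H:4](c2ccccc2)[S:8](=O)(=O)[CH2:9]1>>O=C[C:3](/[CH:5]=[CH:4]/c1ccccc1)=[CH2:9].O=[S:8]=O`

`COC(=O)O[C:3]1=[CH:5][C@H:4](c2ccccc2)[S:8](=O)(=O)[CH2:9]1>>COC(=O)O[C:3](/[CH:5]=[CH:4]/c1ccccc1)=[CH2:9].O=[S:8]=O`

Taken from left to right as drawn, the one reaction is a cheletropic loss of sulfur dioxide from a 3-sulfolene to a diene and so is the other.

The formyl member and the methoxycarbonyloxy member share the same ring and the same bond changes. On the left-hand side of each stands one molecule: a five-membered ring of four carbons and one sulfur, with two oxygens on the sulfur. The ring double bond joins C3 and C5, C4 carries a phenyl group, and C9 is a methylene between C3 and S8. On the right-hand side of each stand two molecules: an open-chain diene and sulfur dioxide. Two bonds break, C4-S8 and C9-S8, and S8 with its two oxygens is then a molecule of its own. C4-C5 rises to a double bond, C3-C9 rises to a double bond, and C5-C3 drops to a single bond. The ring is gone, and C9 is now a terminal methylene.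

The one group that is changed stands on C3. In the formyl member it is a formyl group, bonded to C3 through its carbon; in the methoxycarbonyloxy member it is a methoxycarbonyloxy group, bonded to C3 through an oxygen. On the left-hand side C3 holds neither of the two bonds that break; it is next to C9, one end of C9-S8, and it is itself an end of C3-C9 and of C5-C3. On the right-hand side the group is on the same atom, now the inner diene carbon, double-bonded to C9 and single-bonded to C5.

A difference of 1.0 kcal/mol or less is too close to call; above that, the lower reaction energy is the more negative or less positive one; the level B3LYP-D3(BJ)/def2-SVP and electronic energy are common to the four reaction energies; in the solvent model no structure is relaxed again: reactants and products stand as optimised in the gas phase; both reaction energies are defined alike: the difference between the separate, relaxed molecules of the two sides, with the left-hand side subtracted.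

In the gas phase the reaction energy of the formyl member is 5.5 kcal/mol and that of the methoxycarbonyloxy member 3.5 kcal/mol; the two differ by 2.0 kcal/mol, with the methoxycarbonyloxy member the lower.

For the reaction energy in a conductor-like polarizable continuum model of toluene the calculation returns 7.3 kcal/mol for the formyl member and 4.9 kcal/mol for the methoxycarbonyloxy member, so that the methoxycarbonyloxy member lies 2.4 kcal/mol lower.

The difference, the methoxycarbonyloxy member's reaction energy less the formyl member's, is itself a reaction energy: that of a formal exchange, the methoxycarbonyloxy member's reaction run forwards and the formyl member's run backwards.

From the gas phase to the conductor-like model of toluene, +1.8 kcal/mol is the shift of the formyl member's reaction energy and +1.4 kcal/mol that of the methoxycarbonyloxy member's: the difference goes from -2.0 kcal/mol to -2.4 kcal/mol, a change of 0.4 kcal/mol.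

Within the class (365 counted pairs from 285 reactions), 0.2 kcal/mol is the median size of a difference's change, 1.7 kcal/mol that of a reaction energy's shift; in eight pairs out of ten the change is 0.5 kcal/mol or less; of 269 pairs with a lower member in the gas phase, that member is still the lower in the conductor-like model of toluene in 262, the other one in none, and the call is too close in 7; this pair was itself counted.

For one more pair from the class, take the difference in the conductor-like model of toluene to be its value in the gas phase: within 0.5 kcal/mol of that value eight times out of ten; the lower member stays the lower in 262 of 269 pairs that can be ranked; one reaction energy alone shifts by 1.7 kcal/mol in the median, at least double the 0.2 kcal/mol of a difference; what is measured is the change of medium, not the error of the continuum model.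

For this pair the rule is off by 0.4 kcal/mol, a miss within the 0.5 kcal/mol that covers eight pairs in ten; the ranking is the same both times: the methoxycarbonyloxy member lies lower in the gas phase and in the conductor-like model of toluene.

How often such an estimate holds was counted on some computed cases of the class; for further cases it may hold less often.

On the same geometries the more reliable ωB97M-V/def2-TZVP gives gas-phase reaction energies of +15.5 kcal/mol for the formyl member and +14.0 kcal/mol for the methoxycarbonyloxy member.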